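`C[Si](C)(C)O/[CH:2]=[CH:4]/[CH2:6][O:5][C:8]#[N:9]`

How do the bonds change in this cyanate, and how high is the barrier on the way?

The ring of the reacting atoms at the saddle point has six members: C2, C4, C6, O5, C8 and N9. The step as drawn runs `C[Si](C)(C)O/[CH:2]=[CH:4]/[CH2:6][O:5][C:8]#[N:9]>>C[Si](C)(C)O[C@@H:2]([CH:4]=[CH2:6])[N:9]=[C:8]=[O:5]`. As drawn, from left to right, this step is a [3,3]-sigmatropic rearrangement of an allylic cyanate or thiocyanate to an isocyanate or isothiocyanate.

Start with the reactant, `C[Si](C)(C)O/[CH:2]=[CH:4]/[CH2:6][O:5][C:8]#[N:9]`. A trimethylsilyl group is bonded to an oxygen atom, and that oxygen is bonded to C2. C2 carries one hydrogen and is joined by a double bond to C4, which also carries one hydrogen. The oxygen on C2 and the methylene carbon C6 on C4 are drawn trans across that double bond. C6 carries two hydrogens and is bonded to O5. O5 is bonded to C8, the carbon of the cyano group, which has its triple bond to N9. The oxygen on C2 and the trimethylsilyl group stand outside the six reacting atoms.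

Now the changes. One bond forms and one breaks: N9-C2 forms, and O5-C6 breaks. The other four bonds of the ring change their order. C6-C4 rises to a double bond, and C4-C2 drops to a single bond. C8-O5 rises to a double bond, and N9-C8 drops from a triple to a double bond.

The product is `[CH2:6]=[CH:4][C@@H:2]([N:9]=[C:8]=[O:5])O[Si](C)(C)C`. Its new features are a terminal vinyl group made of C4 and C6 and an isocyanate group bonded through N9. C2 now bears its hydrogen, the silyl ether oxygen, C4 and N9, four different substituents, and it is drawn as a stereocentre.

Counted from the reactant at its lowest located minimum; in this class one molecule passes through the saddle point; all at B3LYP-D3(BJ)/def2-SVP in the gas phase, the geometries and harmonic frequencies too. Zero-point energy is what a molecule's vibrations keep at absolute zero; a barrier takes in its change from starting point to saddle point. This reaction's barrier: 5.0 kcal/mol in electronic energy, 4.1 kcal/mol with zero-point energy; the correction is -0.9 kcal/mol. Four in five of 168 counted reactions of the class show a correction from -1.4 kcal/mol to -0.6 kcal/mol, median -0.9 kcal/mol. What to try on a further reaction of the class: take off 0.9 kcal/mol, allow a margin of 0.5 kcal/mol; at least four cases in five stayed inside that. Here: 4.1 kcal/mol with the median correction, 4.1 kcal/mol by the calculation: 0.0 kcal/mol apart, inside the margin.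

How often such an estimate holds was counted on some computed cases of the class; for further cases it may hold less often.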